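Start at the reactant end of the path, taking nothing on trust but the drawing itself: `Clc1ccc([CH:3]=[N+:2]=[N-:6])cc1.c1coc([C:4]#[CH:1])n1>>Clc1ccc([C@@H:3]2[N:2]=[N:6][C:4](c3ncco3)=[CH:1]2)cc1`. The step drawn here, read from left to right, is a 1,3-dipolar cycloaddition of a diazo compound to an alkyne.

Read that drawing atom by atom. On the left, the diazo compound `[N-:6]=[N+:2]=[CH:3]c1ccc(Cl)cc1` has C3 carrying one hydrogen and a chlorophenyl ring. C3 is joined to N2, and N2 to the terminal N6. N2 bears the formal positive charge and N6 the formal negative one. The alkyne `[CH:1]#[C:4]c1ncco1` has C4 carrying the oxazole ring and C1 carrying one hydrogen at the open end of the triple bond.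

On the right, `Clc1ccc([C@H:3]2[CH:1]=[C:4](c3ncco3)[N:6]=[N:2]2)cc1` holds a ring of five atoms: C3, N2, N6, C4 and C1. Every atom of the two partners stands in this molecule. C3-C1 forms, joining the two carbons, and N6-C4 forms, joining the terminal nitrogen to the carbon that holds the oxazole ring. C3-N2 is drawn double on the left and single on the right. C1-C4 is drawn triple on the left and double on the right. N6-N2 is drawn double on both sides. C3 on the right is bonded to N2, C1, its hydrogen and the chlorophenyl ring.

Heights, distances and sequence lie beyond the drawing, and those are the open matters. The terms need fixing: unless the sentence names something else, read every energy as electronic energy at B3LYP-D3(BJ)/def2-SVP in the gas phase and every barrier as measured from the complex of the two partners. Likewise, by bond order is meant the Wiberg bond order in the IAO basis.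

Which distances separate C3 from C1 and N6 from C4 on the climb? At 26% of the stretch of the path in which the bonds change, the electronic energy at B3LYP-D3(BJ)/def2-SVP in the gas phase is 18.3 kcal/mol above the complex of the two partners, with C3-C1 at 2.20 Å (bond order 0.29), N6-C4 at 2.46 Å (0.17).

Where, then, is the transition state? The transition state comes at 29% of the stretch of the path in which the bonds change.

How high does it stand? The calculation finds a barrier of 18.5 kcal/mol at B3LYP-D3(BJ)/def2-SVP in the gas phase, in electronic energy, above the complex of the two partners. Beside it stands a barrier of 19.4 kcal/mol at ωB97M-V/def2-TZVP//B3LYP-D3(BJ)/def2-SVP in the gas phase, in electronic energy, above the complex of the two partners.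

And is that transition state early or late? Early or late is judged here by the bond orders: on average the two forming bonds have come 26% of their way at the transition state (early under 40%, late over 60%), which makes it early; the place on the way, in per cent of the stretch, is a second measure.

Do C3-C1 and N6-C4 change together, or one after the other? Along the path N6-C4 lags behind C3-C1.

Can that lag be put in figures? C3-C1 has made half of its change by 39% of the stretch of the path in which the bonds change, and N6-C4 has made half of its change by 59% of that stretch. Along the path the bonds change in one stage.

Past the transition state, what has become of C3-C1 and N6-C4? At 74% of the stretch of the path in which the bonds change, the electronic energy at B3LYP-D3(BJ)/def2-SVP in the gas phase is 11.5 kcal/mol below the complex of the two partners, with C3-C1 at 1.59 Å (bond order 0.93), N6-C4 at 1.94 Å (0.68).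

From the point at 74% of that stretch the energy has 32.1 kcal/mol yet to fall to the minimum at the product end of the path. The step as a whole carries a reaction energy of -43.6 kcal/mol at B3LYP-D3(BJ)/def2-SVP in the gas phase, in electronic energy, between the minima at the two ends of the path.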